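`C[S@@:8]([CH2:9][C:7](Cl)=[CH2:5])=[N:4]C(=O)c1c(F)c(F)c(F)c(F)c1F`

The sulfur atom S8 of the reactant carries three groups: a methyl group, the methylene carbon C9 and the doubly bonded nitrogen N4. A pentafluorobenzoyl group sits on N4. C9 is joined to C7, which bears the chlorine and is doubly bonded to the terminal methylene carbon C5. The reaction as drawn is `C[S@@:8]([CH2:9][C:7](Cl)=[CH2:5])=[N:4]C(=O)c1c(F)c(F)c(F)c(F)c1F>>C[S:8][N:4](C(=O)c1c(F)c(F)c(F)c(F)c1F)[CH2:5][C:7](Cl)=[CH2:9]`. As drawn, from left to right, this step is a [2,3] rearrangement of an allyl sulfilimine to an N-allyl sulfenamide. As drawn, C5-N4 forms and C9-S8 breaks, while C7-C9 rises to a double bond and C5-C7 and N4-S8 each drop to a single bond. The methyl-bearing sulfur stays on N4, and the chlorine stays on C7.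

How high is the barrier of this step, and what number does it take when the kind of energy, the level of theory or the medium is changed? Unless something else is named, barriers are counted from the reactant at its lowest located minimum and given in electronic energy, in the gas phase, at ωB97M-V/def2-TZVP//B3LYP-D3(BJ)/def2-SVP. On that convention the step has a barrier that comes to 25.1 kcal/mol above the reactant at its lowest located minimum, in electronic energy at ωB97M-V/def2-TZVP//B3LYP-D3(BJ)/def2-SVP in the gas phase.

The kinds of energy come first. Next in line stands a barrier that comes to 24.1 kcal/mol above the reactant at its lowest located minimum, in electronic energy with zero-point energy at ωB97M-V/def2-TZVP//B3LYP-D3(BJ)/def2-SVP in the gas phase. The enthalpy of activation is the difference in enthalpy between the saddle point and the reactant. For this step the calculation arrives at a barrier that comes to 23.9 kcal/mol above the reactant at its lowest located minimum, in enthalpy at ωB97M-V/def2-TZVP//B3LYP-D3(BJ)/def2-SVP in the gas phase. Free energy comes next, with a barrier that comes to 24.2 kcal/mol above the reactant at its lowest located minimum, in free energy (harmonic, 1 atm) at ωB97M-V/def2-TZVP//B3LYP-D3(BJ)/def2-SVP in the gas phase. A change in the treatment of the low modes leads to a barrier that comes to 24.3 kcal/mol above the reactant at its lowest located minimum, in free energy (low modes after Grimme, 1 atm) at ωB97M-V/def2-TZVP//B3LYP-D3(BJ)/def2-SVP in the gas phase. A change of standard state leads to a barrier that comes to 24.2 kcal/mol above the reactant at its lowest located minimum, in free energy (harmonic, 1 M) at ωB97M-V/def2-TZVP//B3LYP-D3(BJ)/def2-SVP in the gas phase. Both changes at once bring a barrier that comes to 24.3 kcal/mol above the reactant at its lowest located minimum, in free energy (low modes after Grimme, 1 M) at ωB97M-V/def2-TZVP//B3LYP-D3(BJ)/def2-SVP in the gas phase.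

What happens to the electronic barrier when the structures stay as they are and only the method for the energy changes? Keeping the structures of the saddle point and of the minima on both sides as B3LYP-D3(BJ)/def2-SVP gave them, the barrier in electronic energy above the reactant at its lowest located minimum in the gas phase is 15.4 kcal/mol at B3LYP-D3(BJ)/def2-SVP, 21.6 kcal/mol at M06-2X/6-311+G(d,p), 21.4 kcal/mol at M06-2X/6-31G(d), 17.8 kcal/mol at PBE0-D3(BJ)/def2-SVP and 25.1 kcal/mol at ωB97M-V/def2-TZVP. Taken one at a time, set against B3LYP-D3(BJ)/def2-SVP, M06-2X/6-311+G(d,p)//B3LYP-D3(BJ)/def2-SVP raises the barrier, counted from the reactant at its lowest located minimum, by 6.2 kcal/mol; both barriers are in electronic energy in the gas phase. The next pairing is of the same kind: set against B3LYP-D3(BJ)/def2-SVP, M06-2X/6-31G(d)//B3LYP-D3(BJ)/def2-SVP raises the barrier, counted from the reactant at its lowest located minimum, by 6.0 kcal/mol; both barriers are in electronic energy in the gas phase. Likewise, set against B3LYP-D3(BJ)/def2-SVP, PBE0-D3(BJ)/def2-SVP//B3LYP-D3(BJ)/def2-SVP raises the barrier, counted from the reactant at its lowest located minimum, by 2.4 kcal/mol; both barriers are in electronic energy in the gas phase.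

The medium comes last, and four continuum treatments are on hand. In the first of them, at B3LYP-D3(BJ)/def2-SVP, in electronic energy, a conductor-like polarizable continuum model of acetonitrile in place of the gas phase raises the barrier, counted from the reactant at its lowest located minimum, by 1.5 kcal/mol. In the second, at B3LYP-D3(BJ)/def2-SVP, in electronic energy, the SMD (solvation model based on density) continuum model of acetonitrile in place of the gas phase moves the barrier, counted from the reactant at its lowest located minimum, by 0.9 kcal/mol: the two values count as about the same. In the third, at B3LYP-D3(BJ)/def2-SVP, in electronic energy, a conductor-like polarizable continuum model of toluene in place of the gas phase moves the barrier, counted from the reactant at its lowest located minimum, by 0.9 kcal/mol: the two values count as about the same. In the fourth, at B3LYP-D3(BJ)/def2-SVP, in electronic energy, the SMD (solvation model based on density) continuum model of toluene in place of the gas phase moves the barrier, counted from the reactant at its lowest located minimum, by 0.2 kcal/mol: the two values count as about the same.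

Where does the step lead? The step has a reaction energy of -19.4 kcal/mol between the minima at the two ends of the path, in electronic energy at ωB97M-V/def2-TZVP//B3LYP-D3(BJ)/def2-SVP in the gas phase. The path shows a reaction energy of -27.8 kcal/mol between the minima at the two ends of the path, in electronic energy at B3LYP-D3(BJ)/def2-SVP in the gas phase.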